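`c1ccc([N+:9](=[CH2:3])[O-:8])cc1.C/[CH:2]=[CH:4]\C=O`

Two new bonds have to be made here, C3-C2 and O8-C4, and we put them on the board in the reaction as drawn: `c1ccc([N+:9](=[CH2:3])[O-:8])cc1.C/[CH:2]=[CH:4]\C=O>>C[C@@H:2]1[CH2:3][N:9](c2ccccc2)[O:8][C@@H:4]1C=O`. The step drawn here, read from left to right, is a 1,3-dipolar cycloaddition of a nitrone to an alkene.

Let us read the partners atom by atom. In `c1ccc([N+:9](=[CH2:3])[O-:8])cc1` the carbon C3 is a methylene end, joined by a double bond to N9. N9 carries the phenyl ring and a formal positive charge, and O8 is bonded to N9 and carries a formal negative charge. In `C/[CH:2]=[CH:4]\C=O` the double bond runs between C2 and C4; C2 carries the methyl group and C4 carries the formyl group. So C3 has to join the carbon with the methyl group, and O8 has to join the carbon with the formyl group.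

Nothing drawn has to break outright. C3-N9 drops to a single bond in the same step, and C2-C4 drops to a single bond. In `C[C@@H:2]1[CH2:3][N:9](c2ccccc2)[O:8][C@@H:4]1C=O` we count the new ring: C2, C3, N9, O8 and C4, five atoms, with the phenyl ring still on N9, the methyl group still on C2 and the formyl group still on C4. The route we follow is the exo one, with the formyl group as reference, and s-cis at the carbonyl group on C4.

Now for the conventions of our numbers. Here the level is B3LYP-D3(BJ)/def2-SVP in the gas phase, energies are told in electronic energy and a barrier is measured from the complex of the two partners, save where something else is named. The charges are IAO charges and the bond orders are of Wiberg's kind, in the IAO basis.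

Our eyes go to C3-C2 and O8-C4, the two distances on the board. Once 25% of the stretch of the path in which the bonds change lies behind, the electronic energy at B3LYP-D3(BJ)/def2-SVP in the gas phase has come to 8.2 kcal/mol above the complex of the two partners; C3-C2 measures 2.33 Å (bond order 0.21), O8-C4 measures 2.49 Å (0.11).

Where does the transition state lie, early or late? Early or late is judged here by the bond orders: on average the two forming bonds have come 35% of their way at the transition state (early under 40%, late over 60%), which makes it early; the place on the way, in per cent of the stretch, is a second measure. On that second measure, the transition state comes at 40% of the stretch of the path in which the bonds change.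

How high is the climb to it? The calculation finds a barrier of 10.3 kcal/mol at B3LYP-D3(BJ)/def2-SVP in the gas phase, in electronic energy, above the complex of the two partners. Right beside it stands a barrier of 14.6 kcal/mol at ωB97M-V/def2-TZVP//B3LYP-D3(BJ)/def2-SVP in the gas phase, in electronic energy, above the complex of the two partners.

Now we take C3-C2 and O8-C4 again. Do the two bonds change together, or one after the other? Along the path O8-C4 lags behind C3-C2. For the two new bonds, C3-C2 is half changed at 42% of the stretch of the path in which the bonds change, and O8-C4 is half changed at 68% of that stretch. As to its form, the path runs in one stage.

We read C3-C2 and O8-C4 once more, now on the product side of the saddle point. Once 48% of the stretch of the path in which the bonds change lies behind, the electronic energy at B3LYP-D3(BJ)/def2-SVP in the gas phase has come to 9.0 kcal/mol above the complex of the two partners; C3-C2 measures 1.90 Å (bond order 0.62), O8-C4 measures 2.32 Å (0.30). From the point at 48% of that stretch the energy has 30.9 kcal/mol yet to fall to the minimum at the product end of the path. The whole path has a reaction energy of -21.9 kcal/mol at B3LYP-D3(BJ)/def2-SVP in the gas phase, in electronic energy, between the minima at the two ends of the path.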